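`C[C:2]1(C)[CH:8]=[CH:6][CH:9]=[C:3](c2cccc(Cl)c2)[S:4]1`

S4-C2, S4-C3, C2-C8, C8-C6, C6-C9 and C9-C3 are the bonds to read in this reaction: `C[C:2]1(C)[CH:8]=[CH:6][CH:9]=[C:3](c2cccc(Cl)c2)[S:4]1>>C[C:2](C)=[CH:8]/[CH:6]=[CH:9]\[C:3](c1cccc(Cl)c1)=[S:4]`. The step drawn here, read from left to right, is a six-electron ring opening of a 2H-thiopyran, in which the bond from sulfur to the saturated ring carbon breaks, to an open-chain thiocarbonyl compound with a cis middle double bond.

Start with the reactant. Its six-membered ring runs S4, C2, C8, C6, C9, C3 and back to S4, with sulfur as the one atom in the ring that is not carbon. C2 is the saturated ring carbon: it carries two methyl groups and has single bonds to S4 and C8. C8 and C6 share a double bond, C9 and C3 share a second one, and C6-C9 between them is a single bond. The two double bonds are conjugated. C8, C6 and C9 each carry one hydrogen. C3 carries the aryl group, a phenyl ring with a chlorine at a meta position, and has a single bond to S4.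

As drawn, the step has one bond that breaks and none that forms. S4-C2 breaks, and the ring opens. Along the chain from sulfur to C2, the drawing changes at every bond: S4-C3 rises to a double bond, C9-C3 drops to a single bond, C6-C9 rises to a double bond, C8-C6 drops to a single bond, and C2-C8 rises to a double bond.

The product is an open chain of six heavy atoms. At one end, S4 is bonded to C3 alone, and C3 now bears sulfur through a double bond, the aryl group and a single bond to C9. At the other end, C2 now bears its two methyl groups and a double bond to C8.

The two barriers told here count from the reactant at its lowest located minimum; in this class one molecule passes through the saddle point; all at B3LYP-D3(BJ)/def2-SVP, geometries and harmonic frequencies too, as an ideal gas at 298.15 K and 1 atm. Three terms lead from the electronic barrier to the free energy of activation: zero-point energy, thermal enthalpy, and minus the temperature times the entropy, each as a change. -1.4 kcal/mol: that is the correction of this step, whose barrier is 23.7 kcal/mol in electronic energy and 22.3 kcal/mol in free energy. In the 53 steps counted for this class the median correction is -1.6 kcal/mol, four in five from -2.2 kcal/mol to -1.4 kcal/mol; this step's correction lies at the upper end of that range. An estimate for a further step of the class: its electronic barrier with 1.6 kcal/mol taken off, give or take 0.6 kcal/mol; at least four counted steps in five bear that out. Checked on this step itself: 22.1 kcal/mol from the rule, 22.3 kcal/mol from the calculation, a distance of 0.2 kcal/mol, inside the margin. B3LYP-D3(BJ)/def2-SVP puts this step's electronic barrier too low: on the same geometries ωB97M-V/def2-TZVP gives 31.6 kcal/mol.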